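Read the groups off the drawing: `C/[CH:2]=[CH:9]/[CH-:8][N+:6]#[C:1]c1ccccc1F>>C[C@@H:2]1[CH:9]=[CH:8][N:6]=[C:1]1c1ccccc1F`. As drawn, from left to right, this step is a 1,5-electrocyclisation of a C-vinyl nitrile ylide. At one end of the open chain, C1 carries an ortho-fluorophenyl ring and no hydrogen, and a triple bond joins it to N6, which bears the formal positive charge. At the other end, C2 carries a methyl group and one hydrogen, and it is doubly bonded to C9. Between them, C8 bears one hydrogen and the formal negative charge, and it is singly bonded to N6 and to C9. C9 has one hydrogen of its own. In the step, C1-C2 forms and joins the two ends of the chain. C9-C2 drops to a single bond, and C8-C9 rises to a double bond. The new bond closes a neutral five-membered ring. C2 is now a stereocentre holding the methyl group, one hydrogen and two ring carbons, and N6 is doubly bonded to C1, with both formal charges gone. Counted from the reactant at its lowest located minimum: electronic energies, gas phase, geometries from B3LYP-D3(BJ)/def2-SVP throughout. Between B3LYP-D3(BJ)/def2-SVP and B3LYP-D3(BJ)/def2-TZVP this step's barrier moves by -0.1 kcal/mol: from 11.8 kcal/mol to 11.7 kcal/mol. In its class 145 steps are computed alike, median move -0.6 kcal/mol; between -1.0 kcal/mol and -0.4 kcal/mol fall eight of ten moves: this step lies over the upper end of that span. The B3LYP-D3(BJ)/def2-TZVP barrier of a next step computed alike is estimated from its B3LYP-D3(BJ)/def2-SVP barrier by adding the class's median, and 0.4 kcal/mol is the allowance: of the steps counted, eight of ten or more bear that out. Left as they are, this step's two barriers are 0.1 kcal/mol apart; the sum comes to 11.2 kcal/mol with the median, 0.5 kcal/mol away: outside the allowance; for this one step adding the median widens the miss. This step is one of the 145 steps counted.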